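`CCCc1ccccc1-[n:9]1[n:8][n:6][c:2](C)[n:3]1`

The reactant holds a five-membered ring of four nitrogen atoms and one carbon atom. An aryl ring sits on N9, with a propyl group on the ring position next to that link. A methyl group sits on C2, and N8 and N6, which lie between N9 and C2, bear no substituent. The step as drawn is `CCCc1ccccc1-[n:9]1[n:8][n:6][c:2](C)[n:3]1>>CCCc1ccccc1[N-:9][N+:3]#[C:2]C.[N:8]#[N:6]`. The step drawn here, read from left to right, is a loss of dinitrogen from a 2-substituted tetrazole to a nitrile imine. Two bonds break, C2-N6 and N9-N8. N8 and N6 leave as dinitrogen, and N9, N3 and C2 remain joined in the other product. In the drawn products C2-N3 and N8-N6 are triple bonds.

The forecaster reasoned that the intact ring would have to stretch two bonds at once before any triple bond could repay the cost. The forecaster inferred the size of the barrier from that cost. The forecaster thought the nitrile imine a high-energy product, so the transition state should sit near the middle of the path. N9-N8 should stretch first, since a nitrogen-nitrogen single bond was thought to be weaker than a carbon-nitrogen bond. The forecaster also reasoned that the aryl ring would help the negative charge developing on N9, whereas the methyl group on C2 would offer little help to its carbon. C2-N6 would then follow through the same transition state, and no intermediate should appear.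

For the path itself, unless the sentence names something else, read every energy as electronic energy at B3LYP-D3(BJ)/def2-SVP in the gas phase and every barrier as measured from the minimum at the reactant end of the path. Bond orders are Wiberg bond orders in the IAO basis. The bonds to follow are C2-N6 and N9-N8. On these two bonds, once 50% of the stretch of the path in which the bonds change lies behind, the electronic energy at B3LYP-D3(BJ)/def2-SVP in the gas phase has come to 34.1 kcal/mol above the minimum at the reactant end of the path; C2-N6 measures 1.57 Å (bond order 0.84), N9-N8 measures 2.14 Å (0.42). Which of them moves first along the path? The blind forecast that N9-N8 would change before C2-N6 along the path holds: along the path N9-N8 changes before C2-N6. N9-N8 is half changed at 31% of the stretch of the path in which the bonds change, and C2-N6 is half changed at 57% of that stretch. Does the path run in one stage or in several? The blind forecast that the path would run in one stage holds: the path has a single stage. Where does the transition state stand? 61% of the stretch of the path in which the bonds change lies before the transition state. The blind forecast that the transition state would be central does not hold: at the transition state the two breaking bonds stand, on average, at 68% of their change in bond order; under 40% counts as early and over 60% as late, so it is late; the per cent of the stretch measures something else, the place on the way.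

How high is the transition state? The calculation gives a barrier that comes to 45.4 kcal/mol in electronic energy above the minimum at the reactant end of the path at ωB97M-V/def2-TZVP//B3LYP-D3(BJ)/def2-SVP in the gas phase. Beside it stands a barrier that comes to 36.8 kcal/mol in electronic energy above the minimum at the reactant end of the path at B3LYP-D3(BJ)/def2-SVP in the gas phase. The blind forecast of 40.0 kcal/mol for the barrier in electronic energy above the minimum at the reactant end of the path at B3LYP-D3(BJ)/def2-SVP in the gas phase turned out 3.2 kcal/mol too high.

Back at C2-N6 and N9-N8, once 97% of the stretch of the path in which the bonds change lies behind, the electronic energy at B3LYP-D3(BJ)/def2-SVP in the gas phase has come to 25.1 kcal/mol above the minimum at the reactant end of the path; C2-N6 measures 2.38 Å (bond order 0.08), N9-N8 measures 2.48 Å (0.08). The path goes on beyond the point at 97% of that stretch: the energy there is still 8.7 kcal/mol above the minimum at the product end of the path. The step has a 16.4 kcal/mol reaction energy in electronic energy between the minima at the two ends of the path at B3LYP-D3(BJ)/def2-SVP in the gas phase.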